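Two bonds have to be made in `O=c1o[cH:3][cH:1][cH:2][cH:5]1.CS(=O)(=O)/[CH:6]=[CH:7]/C>>CS(=O)(=O)[C@H:6]1[C@H:3]2OC(=O)[C@H:5]([CH:2]=[CH:1]2)[C@@H:7]1C`: C5-C7 and C3-C6. Nothing has to be broken outright. C1-C3, C5-C2 and C7-C6 each drops to a single bond, and C2-C1 rises to a double bond. The step drawn here, read from left to right, is a Diels-Alder reaction of a 2-pyrone with an alkene.

Reading the labels, for my own later use: C3 is the ring carbon bonded to the ring oxygen, and C5 is the ring carbon bonded to the carbonyl carbon. On the other partner, C6 carries the methylsulfonyl group and C7 carries the methyl group. The product has a new six-membered carbon ring made of C3, C1, C2, C5, C7 and C6, with the ester group as a bridge between C3 and C5. The double bond left in that ring is C2-C1.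

Now the setup of the calculation. The saddle point and the minima on both sides were optimised at B3LYP-D3(BJ)/def2-SVP, and every other level here is a single point on those geometries. Keep in mind what each number needs: a barrier uses the saddle point and the separated molecules, a reaction energy uses the relaxed molecules of the two sides. How high is the barrier at the geometry's own level? And how far does that number differ from level to level?

For the energies, barriers are counted from the separated molecules; unless something else is named they are given in electronic energy, in the gas phase, at B3LYP-D3(BJ)/def2-SVP. The calculation gives a barrier of 14.5 kcal/mol in electronic energy above the separated molecules at B3LYP-D3(BJ)/def2-SVP in the gas phase. For the two ends of the step, there is a reaction energy in electronic energy between the separate, relaxed molecules of the two sides at B3LYP-D3(BJ)/def2-SVP in the gas phase that comes to -29.9 kcal/mol.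

Next the basis set: what comes out of B3LYP-D3(BJ)/def2-TZVP on these geometries? The single point on the saddle point yields a barrier of 20.3 kcal/mol in electronic energy above the separated molecules at B3LYP-D3(BJ)/def2-TZVP//B3LYP-D3(BJ)/def2-SVP in the gas phase. With B3LYP-D3(BJ)/def2-SVP as the reference, B3LYP-D3(BJ)/def2-TZVP//B3LYP-D3(BJ)/def2-SVP gives a barrier, counted from the separated molecules, that is 5.8 kcal/mol higher, in electronic energy in the gas phase. The two ends of the step now stand at a reaction energy in electronic energy between the separate, relaxed molecules of the two sides at B3LYP-D3(BJ)/def2-TZVP//B3LYP-D3(BJ)/def2-SVP in the gas phase that comes to -20.8 kcal/mol.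

Then the other functional, on the basis set of the geometry: what does PBE0-D3(BJ)/def2-SVP give? Its single point on the saddle point comes to a barrier of 12.4 kcal/mol in electronic energy above the separated molecules at PBE0-D3(BJ)/def2-SVP//B3LYP-D3(BJ)/def2-SVP in the gas phase. With B3LYP-D3(BJ)/def2-SVP as the reference, PBE0-D3(BJ)/def2-SVP//B3LYP-D3(BJ)/def2-SVP gives a barrier, counted from the separated molecules, that is 2.1 kcal/mol lower, in electronic energy in the gas phase. For the two ends of the step, the computed value is a reaction energy in electronic energy between the separate, relaxed molecules of the two sides at PBE0-D3(BJ)/def2-SVP//B3LYP-D3(BJ)/def2-SVP in the gas phase that comes to -39.4 kcal/mol. Outside that comparison, for steps of this kind the more reliable ωB97M-V/def2-TZVP puts the reaction energy about 12 kcal/mol lower than B3LYP-D3(BJ)/def2-TZVP does, which would make it about -33 kcal/mol for this step. ωB97M-V/def2-TZVP also gives this step a barrier of 21.2 kcal/mol.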